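On seeing `C[C@@]1(CO)CN1`, the forecaster thought of the ions that the drawn products carry. The reaction is `OC[C@@]1([CH3:3])[NH:2][CH2:8]1>>OC[C@@]1([CH2-:3])[NH:2][CH+:8]1.[H][H]`. As drawn, C3-H3 breaks at the methyl group, C8-H8 breaks at the ring carbon beside N2, and H3-H8 forms, so that dihydrogen leaves. What remains, `[CH2-:3][C@@]1(CO)[CH+:8][NH:2]1`, bears a formal negative charge on C3 and a formal positive charge on C8.

The forecaster reasoned that such separated charges would stand very high above the neutral ring where nothing surrounds them. It reasoned that the barrier should then lie near the reaction energy, and that the transition state should be late. The forecaster judged that N2 could help the positive carbon with its lone pair. The forecaster held that nothing nearby would help the negative carbon. It reasoned that removing H3 from C3 should therefore be the more demanding part, so it expected C3-H3 to be stretched further than C8-H8 at the saddle point.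

What must be known to test this? To begin with, where the atoms are. The reacting atoms form a ring of five atoms, and the calculation gives 1.07 Å for H3-H8 and 1.54 Å for C3-H3 and 1.63 Å for C8-H8 at the transition state. The starting values are C3-H3 measuring 1.10 Å at the reactant end of the path and C8-H8 measuring 1.09 Å. On the two stretched bonds, C8-H8 at the transition state, 1.63 Å, is longer than C3-H3, 1.54 Å. The guess that C3-H3 would be stretched further does not hold.

Lengths alone do not tell how far a bond has changed, and a second measure is needed. For what follows, the bond orders are of Wiberg's kind, in the IAO basis and the charges are IAO charges, at B3LYP-D3(BJ)/def2-SVP. By that measure C3-H3 stands at 50% of its change in bond order at the transition state, and C8-H8 stands at 52% of its change in bond order. For the new bond, H3-H8 stands at 46% of its change in bond order. The calculation further gives a synchronicity of 0.97 at the transition state, and the path runs in one stage.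

Have the charges of the drawn product appeared at this point? At the start the calculation puts -0.39 e on C3 at the reactant end of the path and -0.18 e on C8. At the saddle point it puts -0.32 e on C3 at the transition state and -0.08 e on C8. The neighbouring nitrogen is answered for by a bond order of 1.18 for C8-N2.

How high does all this stand? A convention comes before any energy: barriers are counted from the minimum at the reactant end of the path; unless something else is named they are given in electronic energy, in the gas phase, at ωB97M-V/def2-TZVP//B3LYP-D3(BJ)/def2-SVP. The calculation gives a 136.6 kcal/mol barrier in electronic energy above the minimum at the reactant end of the path at ωB97M-V/def2-TZVP//B3LYP-D3(BJ)/def2-SVP in the gas phase. The far end of the path is given by a reaction energy of 99.4 kcal/mol in electronic energy between the minima at the two ends of the path at ωB97M-V/def2-TZVP//B3LYP-D3(BJ)/def2-SVP in the gas phase. At this level the barrier lies further above the reaction energy than the forecaster expected. Does the height depend on the method chosen? According to the calculation, the same saddle point gives a barrier in electronic energy above the minimum at the reactant end of the path in the gas phase of 130.4 kcal/mol at B3LYP-D3(BJ)/def2-SVP, 138.0 kcal/mol at M06-2X/def2-TZVP and 136.6 kcal/mol at ωB97M-V/def2-TZVP.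

Now each guess can be held against its number. On the height, the blind forecast of 110.0 kcal/mol for the barrier in electronic energy above the minimum at the reactant end of the path at ωB97M-V/def2-TZVP//B3LYP-D3(BJ)/def2-SVP in the gas phase came out 26.6 kcal/mol too low. On the look of the saddle point, the blind forecast that the transition state would be late does not hold: the transition state is central. On the bond at the methyl carbon, the blind forecast of 1.65 Å for C3-H3 at the transition state came out 0.11 Å too long, which counts as a hit. On the bond at the ring carbon, the forecast of 1.40 Å for C8-H8 came out 0.23 Å too short.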